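Which bonds have to be made and broken in `C[S@:6]([CH2:8][CH3:2])=[N:4]C(=O)OC(F)F>>[CH2:2]=[CH2:8].C[S:6][NH:4]C(=O)OC(F)F`, and what can I carry from this step to a further one of its kind?

H2-N4 has to be made, while H2-C2 and C8-S6 have to be broken. The step drawn here, read from left to right, is a syn elimination of a sulfilimine over five centres, the nitrogen taking the beta hydrogen, giving an alkene and a sulfenamide. Start with the reactant, `C[S@:6]([CH2:8][CH3:2])=[N:4]C(=O)OC(F)F`. Its sulfur, S6, is a stereocentre and bears three groups: a methyl group, an ethyl group and N4, to which it is drawn with a double bond. Within the ethyl group, C8 is the methylene carbon on S6, and C2 is the terminal carbon that carries H2. N4 bears a carbamate carbonyl, and the ester oxygen of that carbamate carries a difluoromethyl group. C2-C8 rises to a double bond in the alkene, `[CH2:2]=[CH2:8]`, which is ethene. The other product is the sulfenamide, `C[S:6][NH:4]C(=O)OC(F)F`. S6 there is joined to its methyl group and, by a single bond, to N4, which bears the former H2 and the carbamate carbonyl carbon.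

The barriers told here are electronic energies, all at B3LYP-D3(BJ)/def2-SVP; no structure was relaxed in a solvent model: each such model acts on the gas-phase geometries as they are; every barrier is taken from the reactant at its lowest located minimum. In the gas phase this step's barrier is 22.9 kcal/mol; in a conductor-like polarizable continuum model of toluene it is 25.4 kcal/mol; that makes a shift of +2.5 kcal/mol. Across the 95 steps counted in this class, the shift of the barrier has +1.9 kcal/mol as its median and +0.7 kcal/mol to +2.5 kcal/mol as the span of eight in ten; this step belongs to those counted and lies at the upper edge of that span. Turning to a further step of this class, add 1.9 kcal/mol to the value in the gas phase, and the result estimates that step's barrier in the conductor-like model of toluene, plus or minus 1.2 kcal/mol, the farthest that the span runs from its median; the margin is as wide as the shift scatters in the class and says nothing of a model's accuracy; more than half of the median shift is margin here (1.2 kcal/mol of 1.9 kcal/mol): the direction carries to a further step, the size much less so. Carried out on this step, the rule gives 22.9 kcal/mol plus 1.9 kcal/mol, that is 24.8 kcal/mol; the barrier computed in the conductor-like model of toluene is 25.4 kcal/mol, so that 0.6 kcal/mol lies between the two, inside the margin; without the 1.9 kcal/mol of the rule the gap is 2.5 kcal/mol. With the geometries unchanged, a better level, ωB97M-V/def2-TZVP, gives this step a gas-phase barrier of 33.8 kcal/mol.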